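Student: When someone quotes "the barrier" of this step, which number do they mean?

Tutor: Let us begin with the drawing: `C[C:6](C)(/[CH:3]=[CH:7]/c1ccc([N+](=O)[O-])cc1)[S:1][C:4]#[N:2]>>C[C:6](C)=[CH:3][C@H:7](c1ccc([N+](=O)[O-])cc1)[N:2]=[C:4]=[S:1]`. On the left, C6 carries two methyl groups and the sulfur S1, and it is joined to C3. C3 is doubly bonded to C7, and C7 bears a benzene ring that carries a nitro group. S1 holds the cyano group, made up of C4 and N2. On the right, N2 sits on C7, and the two methyl groups stay on C6. So N2-C7 forms and S1-C6 breaks. C6-C3 rises to a double bond, C3-C7 drops to a single bond, and C4-S1 rises to a double bond. N2-C4 is drawn triple on the left and double on the right. At the transition state, the reacting atoms form a ring of six atoms.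

As drawn, from left to right, this step is a [3,3]-sigmatropic rearrangement of an allylic cyanate or thiocyanate to an isocyanate or isothiocyanate.

Now your question splits in two. How does the height of the saddle point depend on the kind of energy? And from which point on the reactant side is it counted?

We need a convention before any number. The setting, unless another is named: electronic energy, ωB97M-V/def2-TZVP//B3LYP-D3(BJ)/def2-SVP, the gas phase, with a barrier measured from the reactant at its lowest located minimum. For this saddle point, the calculation gives a barrier of 23.9 kcal/mol in electronic energy above the reactant at its lowest located minimum at ωB97M-V/def2-TZVP//B3LYP-D3(BJ)/def2-SVP in the gas phase.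

Zero-point energy is the vibrational energy that a molecule retains even in its lowest vibrational state. With that term included, we have a barrier of 23.1 kcal/mol in electronic energy with zero-point energy above the reactant at its lowest located minimum at ωB97M-V/def2-TZVP//B3LYP-D3(BJ)/def2-SVP in the gas phase. Passing to enthalpy, we reach a barrier of 22.9 kcal/mol in enthalpy above the reactant at its lowest located minimum at ωB97M-V/def2-TZVP//B3LYP-D3(BJ)/def2-SVP in the gas phase. Free energy comes next, and the harmonic treatment yields a barrier of 23.8 kcal/mol in free energy (harmonic, 1 atm) above the reactant at its lowest located minimum at ωB97M-V/def2-TZVP//B3LYP-D3(BJ)/def2-SVP in the gas phase. Changing the standard state brings a barrier of 23.8 kcal/mol in free energy (harmonic, 1 M) above the reactant at its lowest located minimum at ωB97M-V/def2-TZVP//B3LYP-D3(BJ)/def2-SVP in the gas phase. The treatment of the low modes offers a barrier of 23.3 kcal/mol in free energy (low modes after Grimme, 1 atm) above the reactant at its lowest located minimum at ωB97M-V/def2-TZVP//B3LYP-D3(BJ)/def2-SVP in the gas phase. Its companion at the other standard state is a barrier of 23.3 kcal/mol in free energy (low modes after Grimme, 1 M) above the reactant at its lowest located minimum at ωB97M-V/def2-TZVP//B3LYP-D3(BJ)/def2-SVP in the gas phase.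

What about the zero of the count? The minimum at the reactant end of the path is a starting point of its own. Counted from there, the climb comes out as a barrier of 23.8 kcal/mol in electronic energy above the minimum at the reactant end of the path at ωB97M-V/def2-TZVP//B3LYP-D3(BJ)/def2-SVP in the gas phase.

Where does the step lead? The step shows a reaction energy of -7.7 kcal/mol in electronic energy between the minima at the two ends of the path at B3LYP-D3(BJ)/def2-SVP in the gas phase. It also shows a reaction energy of -1.7 kcal/mol in electronic energy between the minima at the two ends of the path at ωB97M-V/def2-TZVP//B3LYP-D3(BJ)/def2-SVP in the gas phase.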